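What can `[H]/N=[C:9](/C)[O:3][CH2:4][CH3:7]` do when it comes apart, and how high is the barrier for each possibility?

Let us begin with the drawing, `[H]/N=[C:9](/C)[O:3][CH2:4]C`. C9 carries three groups: a methyl group, a nitrogen joined to it by a double bond and bearing one hydrogen, and O3. O3 links C9 to C4. C4 is the first carbon of an ethyl group, and it bears two hydrogens, one of them named H4, and the methyl carbon C7. C4 therefore has two different things to hand over to C9: the hydrogen H4 or the methyl group of C7.

That gives the fork. In both channels C9-O3 breaks and C4-O3 rises to a double bond. Channel 1 is drawn as `[H]/N=[C:9](/C)[O:3][CH2:4]C>>C[CH:4]=[O:3].[H]/N=[CH:9]/C`. Here C4-H4 breaks and C9-H4 forms, and the products are `CC=O` and `[H]/N=C/C`. Channel 2 is drawn as `[H]/N=[C:9](/C)[O:3][CH2:4][CH3:7]>>[O:3]=[CH2:4].C[C:9](=N)[CH3:7]`. Here C4-C7 breaks and C7-C9 forms, and the products are `[CH2:4]=[O:3]` and `C[C:9]([CH3:7])=N`. Counting on the drawings, two bonds break and one forms in each channel. In each product pair, one molecule holds O3 and C4 as a carbonyl group, and the other keeps the double bond between C9 and nitrogen. At the transition state the reacting atoms form a ring of four atoms: C9, O3, C4 and H4 in channel 1, with C7 in the place of H4 in channel 2.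

What would one expect from these structures alone? The forecaster reasoned that hydrogen would bridge two centres easily. Bridging two centres with a carbon should be much harder and should give poor overlap. The forecaster argued that a carbon-carbon bond would be stronger and more directional than a carbon-hydrogen bond, but was mistaken about the strength, since a carbon-carbon single bond is generally the weaker of the two. The forecaster judged that formaldehyde would be the less stabilised carbonyl product. The forecaster expected that channel 1 would have the lower barrier and also guessed a value for the gap.

What follows is electronic energy at B3LYP-D3/TZVP in the gas phase wherever nothing else is named, with each barrier counted from the reactant as the data set optimised it on its own. The energies are the RGD1 data set's own, at B3LYP-D3/TZVP; the set assigned each saddle point to its reaction with a trained classifier and reports no path followed from any of them at a DFT level; bond orders and charges are ours, at B3LYP-D3(BJ)/def2-SVP on the data set's geometries. The two barriers side by side: the blind forecast that channel 1 would have the lower barrier holds: the barrier in electronic energy at B3LYP-D3/TZVP in the gas phase (above the reactant as the data set optimised it on its own) on channel 1, 79.2 kcal/mol, is lower than that on channel 2, 99.3 kcal/mol. The blind forecast of 30.0 kcal/mol for the gap by which channel 1 would lie below the other, both barriers taken in electronic energy at B3LYP-D3/TZVP in the gas phase (above the reactant as the data set optimised it on its own), came out 9.9 kcal/mol too large. Channel 1 has the lower barrier of the two channels told here, and the barrier in electronic energy at B3LYP-D3/TZVP in the gas phase (above the reactant as the data set optimised it on its own) of channel 2 lies 20.1 kcal/mol above that of channel 1.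

Now the two product sides: the reaction energy in electronic energy at B3LYP-D3/TZVP in the gas phase (between the molecules of the two sides, each as the data set optimised it on its own) on channel 1, 16.5 kcal/mol, is lower than that on channel 2, 20.3 kcal/mol.

Next come the saddle points themselves, and for those we need a measure of each bond and atom. The bond orders are of Wiberg's kind, in the IAO basis and the charges are IAO charges, at B3LYP-D3(BJ)/def2-SVP on the data set's geometries. The transition state is central in both channels.

Take channel 1 and look at its three bonds in the one picture of the saddle point: C9-O3 has made 71% of its change in bond order at the transition state of channel 1, C4-H4 has made 45% of its change in bond order, and C9-H4 has made 34% of its change in bond order. For the two bonds at C9, C9-O3 is further along than C9-H4 at the transition state of channel 1.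

Channel 2 has C7 in that role. Its three bonds read like this in the calculation: C9-O3 has made 78% of its change in bond order at the transition state of channel 2, C4-C7 has made 53% of its change in bond order, and C7-C9 has made 29% of its change in bond order. For the two bonds at C7, C4-C7 is further along than C7-C9 at the transition state of channel 2. The bond that both channels break can be set side by side: the share of its change in bond order that C9-O3 has made at the transition state of channel 2, 78%, is larger than that at the transition state of channel 1, 71%.

Now the charges, atom by atom. The atom handed over differs between the channels: channel 1 has a charge of 0.04 e on H4 at the transition state of channel 1, and channel 2 has a charge of -0.55 e on C7 at the transition state of channel 2. At the receiving atom, the charge on C9 at the transition state of channel 1, 0.32 e, is more negative than that at the transition state of channel 2, 0.37 e. At the giving atom, the charge on C4 at the transition state of channel 2, 0.09 e, is more negative than that at the transition state of channel 1, 0.15 e. At the oxygen, the charge on O3 at the transition state of channel 1, -0.59 e, is more negative than that at the transition state of channel 2, -0.53 e.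

Does the charge on O3 at the transition state go along with the barrier?

In this pair the lower barrier in electronic energy at B3LYP-D3/TZVP in the gas phase goes with the more negative charge on O3 at the transition state.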